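Let us put the step on the board and read it from left to right: `N=[C:9]=[N:7][CH:4]=[CH2:3].C=[CH2:1]>>[H]/N=[C:9](\[N:7]=[CH:4]/[CH3:3])[CH:1]=C`. The forecaster thought of a cyclic group transfer of the ene type with an unusual pair of partners. Partner A is `C=[CH2:1]`, which bears C1 and H1, and partner B is `[CH2:3]=[CH:4][N:7]=[C:9]=N`, which bears C3, C4, N7 and C9.

We read the changes straight off the drawing. C9-C1 forms, C3-H1 forms and C1-H1 breaks. Along the chain, C9-N7 drops to a single bond, C4-N7 rises to a double bond and C3-C4 drops to a single bond. H1 starts on C1 and ends on C3, and C9 is the central carbon of the cumulated unit.

How hard should this be? The forecaster reasoned that the difficulty would lie in the hydrogen being vinylic. It reasoned that ene reactions moving an allylic hydrogen would already be demanding for unactivated partners. The forecaster argued that a vinylic carbon-hydrogen bond would be stronger still. The central carbon was thought to be electrophilic enough to help the new carbon-carbon bond along, but the forecaster judged that no substituent here would be strongly polarizing. The forecaster concluded that the barrier would stand well above that of a simple ene reaction.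

And the saddle point? The hydrogen was expected to be in mid-transfer, with C1-H1 clearly stretched. The forecaster assumed that carbon-carbon bond formation would lag behind the hydrogen motion, which would leave C9-C1 still unfinished at that point. With the bond changes spread fairly evenly and a strongly exothermic outcome, the transition state should sit in the middle of the path.

Now we turn to the calculation, and to the question of what the climb costs. What follows is electronic energy at ωB97M-V/def2-TZVP on geometries from B3LYP-D3(BJ)/def2-SVP in the gas phase wherever nothing else is named, with each barrier counted from the separated molecules. Let us take the climb apart at the saddle point: the 21.5 kcal/mol of electronic energy to distort partner A, the 46.1 kcal/mol of electronic energy to distort partner B and the electronic interaction energy of -28.9 kcal/mol between them add up to the barrier of 38.7 kcal/mol in electronic energy above the separated molecules at B3LYP-D3(BJ)/def2-SVP in the gas phase. For the full climb, the barrier in electronic energy above the separated molecules in the gas phase, always with the saddle point and the minima on both sides as optimised at B3LYP-D3(BJ)/def2-SVP, comes to 38.7 kcal/mol at B3LYP-D3(BJ)/def2-SVP, 46.4 kcal/mol at M06-2X/def2-TZVP and 46.4 kcal/mol at ωB97M-V/def2-TZVP. The blind forecast of 42.0 kcal/mol for the barrier in electronic energy above the separated molecules at ωB97M-V/def2-TZVP//B3LYP-D3(BJ)/def2-SVP in the gas phase was 4.4 kcal/mol too low.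

Next we look at the geometry. The saddle point has a single imaginary frequency of 509i cm-1, and the reacting atoms form a ring of six there. At the carbon-carbon end, the optimised structure has C9-C1 at 1.72 Å at the transition state, and the path goes on to C9-C1 at 1.48 Å at the product end of the path. The blind forecast of 2.05 Å for C9-C1 at the transition state was 0.33 Å too long.

We move to the bond that the hydrogen is leaving, which runs from C1-H1 at 1.09 Å at the reactant end of the path to C1-H1 at 1.18 Å at the transition state. The forecast of 1.35 Å for C1-H1 was 0.17 Å too long. At the receiving end we find C3-H1 at 1.81 Å, and the path goes on to C3-H1 at 1.10 Å at the product end of the path.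

How far has each bond come? By bond order is meant the Wiberg bond order in the IAO basis, by charge the IAO charge, at B3LYP-D3(BJ)/def2-SVP. The saddle point carries a C9-C1 bond order of 0.65 at the transition state, a C1-H1 bond order of 0.70 and a C3-H1 bond order of 0.18. Down the chain we read a C9-N7 bond order of 1.38, a C4-N7 bond order of 1.41 and a C3-C4 bond order of 1.51. Now we take each bond's whole change as the yardstick. C9-C1 stands at 63% of its change in bond order. C1-H1 stands at 27% of its change in bond order. C3-H1 stands at 19% of its change in bond order. The guess that carbon-carbon bond formation would lag behind the hydrogen motion does not hold: C9-C1 leads. The three forming and breaking bonds have made 36% of their change in bond order on average. The blind forecast that the transition state would be central does not hold: the saddle point is early.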